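Look at the two structures with me before any number comes in. The amino member is `C=[C:4](/[CH:6]=[CH:7]\C)[CH:1](N)[OH:5]`, the methyl member is `C=[C:4](/[CH:6]=[CH:7]\C)[CH:1](C)[OH:5]`. What do they share? A hydroxyl group on C1, with O5 carrying H5, and a diene unit attached through C4, running on over C6 to C7. What is changed? The group on C1 only: an amino group in one case, a methyl group in the other. C1 is itself a reacting atom, the one that gives up its bond to C4.

Now read the reaction as drawn for the amino member: `C=[C:4](/[CH:6]=[CH:7]\C)[CH:1](N)[OH:5]>>N[CH:1]=[O:5].C=[C:4]=[CH:6][CH2:7]C`. H5 leaves O5 and the new bond C7-H5 forms. O5-H5 breaks, and C1-C4 breaks too. C1-O5 rises to a double bond, as does C4-C6, while C6-C7 drops to a single bond. The reacting atoms form a ring of six atoms at the transition state in both members.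

Here are the questions you can ask. What does the swap on C1 do to the barrier? How far has each bond come at the saddle point? Where does the step end?

A word on conventions: energies are given in electronic energy at ωB97M-V/def2-TZVP//B3LYP-D3(BJ)/def2-SVP in the gas phase, unless something else is named, and a barrier is counted from the minimum at the reactant end of the path. For the barrier, the calculation finds that going from the methyl member to the amino member lowers the barrier in electronic energy above the minimum at the reactant end of the path at ωB97M-V/def2-TZVP//B3LYP-D3(BJ)/def2-SVP in the gas phase by 7.7 kcal/mol, from 57.1 kcal/mol to 49.4 kcal/mol.

Next, the transition states, and for that you need to know that bond orders are Wiberg bond orders in the IAO basis and charges are IAO charges, at B3LYP-D3(BJ)/def2-SVP. The varied group stands on C1. You ask about its charge, and the computed values say that the charge on C1 at the transition state of the methyl member, 0.17 e, is more negative than that at the transition state of the amino member, 0.25 e. What about the neighbour it parts from? There the charge on C4 at the transition state of the amino member, -0.08 e, is more negative than that at the transition state of the methyl member, -0.05 e. Turn then to the hydrogen in transit. On the oxygen side, the share of its change in bond order that O5-H5 has made at the transition state of the amino member, 47%, is smaller than that at the transition state of the methyl member, 60%. On the carbon side, the share of its change in bond order that C7-H5 has made at the transition state of the amino member, 41%, is smaller than that at the transition state of the methyl member, 54%. Within the methyl member taken alone, at the transition state of the methyl member, O5-H5 and C1-C4 are about equally far along, and C1-C4 and C7-H5 are about equally far along at the transition state of the methyl member. Which things stay put across the pair? According to the calculation, the two members are about the same in the share of its change in bond order that C1-C4 has made, the charge on O5 and the charge on C7, all at the transition state. As for the place of the saddle point on the path, the transition state is central in both members.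

Where does the step end? In the computed energies, the reaction energy in electronic energy between the minima at the two ends of the path at ωB97M-V/def2-TZVP//B3LYP-D3(BJ)/def2-SVP in the gas phase for the amino member, 2.9 kcal/mol, is lower than that for the methyl member, 20.6 kcal/mol.

Does the progress of the bond from carbon to hydrogen go along with the barrier here?

In this pair the lower barrier in electronic energy above the minimum at the reactant end of the path at ωB97M-V/def2-TZVP//B3LYP-D3(BJ)/def2-SVP in the gas phase goes with the smaller share of its change in bond order that C7-H5 has made at the transition state.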